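`[CH:1]#[N+:4][NH-:8].CC(C)C[C:7]#[CH:5]>>CC(C)C[c:7]1[cH:1][n:4][nH:8][cH:5]1`

`[CH:1]#[N+:4][NH-:8].Fc1c(F)c(F)c([C:7]#[CH:5])c(F)c1F>>Fc1c(F)c(F)c(-[c:7]2[cH:1][n:4][nH:8][cH:5]2)c(F)c1F`

The two reactions drawn here belong to one class: read from left to right, each is a 1,3-dipolar cycloaddition of a nitrile imine to an alkyne.

The nitrile imine is the same molecule in the isobutyl member and the pentafluorophenyl member: a chain of three atoms in which C1, bearing one hydrogen, is triple-bonded to N4, which carries a positive formal charge. N4 is singly bonded to N8, which bears one hydrogen and a negative formal charge. The partner in each member is a terminal alkyne: C7 is triple-bonded to C5, and C5 carries a hydrogen. In both reactions two new bonds form, C1-C7 and N8-C5, and the drawing marks no bond as broken. C1-N4 and C7-C5, each triple in the reactants, are drawn as double bonds in the product, and N4-N8 remains as a ring bond.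

The one group that differs stands on C7, an atom that gains a bond in the reaction, and it is the neighbour of C5, the other alkyne atom that gains a bond. In the isobutyl member, C7 carries a methylene carbon, which is bonded to a carbon bearing two methyl groups. In the pentafluorophenyl member, C7 is bonded directly to one carbon of a benzene ring whose other five carbons each carry a fluorine. Each product is a pyrazole, a five-membered ring of C1, N4, N8, C5 and C7, with hydrogens on C1, N8 and C5 and the varied group on C7.

Both members' barriers are counted from the separated molecules; a gap is called only where it is larger than 1.0 kcal/mol; the barriers are given in electronic energy, in the gas phase; no structure is optimised anew for either level: the geometries are those of B3LYP-D3(BJ)/def2-SVP.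

For the isobutyl member the barrier at B3LYP-D3(BJ)/def2-SVP is 7.8 kcal/mol, for the pentafluorophenyl member it is 5.2 kcal/mol; between the two lies a gap of 2.6 kcal/mol, the pentafluorophenyl member being the lower.

The barriers at B3LYP-D3(BJ)/def2-TZVP are 9.6 kcal/mol for the isobutyl member and 7.7 kcal/mol for the pentafluorophenyl member: the two lie 1.9 kcal/mol apart, and the pentafluorophenyl member has the lower barrier.

Going from B3LYP-D3(BJ)/def2-SVP to B3LYP-D3(BJ)/def2-TZVP, the barrier of the isobutyl member moves by +1.8 kcal/mol, that of the pentafluorophenyl member by +2.5 kcal/mol; the gap between the two, counted as the pentafluorophenyl member's barrier less the isobutyl member's, changes from -2.6 kcal/mol to -1.9 kcal/mol, by 0.7 kcal/mol.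

Across 107 counted pairs of 111 reactions in this class, the same change of level moves a barrier by 2.2 kcal/mol in the median and a pair's gap by 0.3 kcal/mol, sizes without sign; eight of ten gaps move by 0.5 kcal/mol or less; the order that is called at B3LYP-D3(BJ)/def2-SVP, in 50 pairs, stands at B3LYP-D3(BJ)/def2-TZVP in 40, is turned round in none and is too close to call in 10; the class's count takes in this pair too.

For a further pair of this class, the gap at B3LYP-D3(BJ)/def2-SVP stands for the gap at B3LYP-D3(BJ)/def2-TZVP, give or take 0.5 kcal/mol in eight cases of ten; a single barrier is another matter: its median move, 2.2 kcal/mol, is at least twice the gap's, 0.3 kcal/mol; these numbers leave aside how near either level comes to the truth.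

Here the gap moves by 0.7 kcal/mol, which is beyond the allowance of 0.5 kcal/mol; the pair's order holds: the pentafluorophenyl member has the lower barrier at B3LYP-D3(BJ)/def2-SVP and at B3LYP-D3(BJ)/def2-TZVP.

How often such an estimate holds was counted on some computed cases of the class; for further cases it may hold less often.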